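The bonds to be made and broken can be read off the drawn reaction, `C[C@H:1]1[CH2:2][C:6](c2ccc([N+](=O)[O-])cc2)=[N:5]1>>C/[CH:1]=[N:5]/[C:6](c1ccc([N+](=O)[O-])cc1)=[CH2:2]`. C2-C1 breaks, and it is the one bond lost outright; no pair of atoms that stands apart in the reactant becomes bonded in the product. What is made are double bonds on links already present: C2-C6 rises to a double bond and N5-C1 rises to a double bond, while C6-N5 drops to a single bond. No hydrogen changes its place.

The reactant is a four-membered ring built from C1, C2, C6 and N5, and its one ring double bond is C6-N5. C1 bears a methyl group and a hydrogen and is the one stereocentre drawn. C2 is a methylene carbon between C1 and C6. C6 bears the aryl ring, a benzene ring with a nitro group para to C6. N5 has its two ring neighbours and no substituent.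

Cut the ring between C2 and C1, and it becomes the open chain C1, N5, C6, C2. In the product this chain has double, single and double bonds in turn, with N5-C1 and C2-C6 as the double bonds and C6-N5 as the single bond between them. C2 is now a terminal methylene group. C1 keeps its methyl group and its hydrogen, but the stereocentre is gone. The product is drawn with the methyl group and C6 on opposite sides of N5-C1.

The question left is how high the saddle point of this ring opening stands over the four-membered ring.

No structure was relaxed in a solvent: each number there rests on single points at the gas-phase geometries and is set against the gas phase; energies are electronic, at B3LYP-D3(BJ)/def2-SVP, the barrier counted from the minimum at the reactant end of the path; 0.5 kcal/mol or less counts as about the same.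

For the opening of the ring, the calculation gives a barrier of 31.8 kcal/mol in the gas phase.

This saddle point lies on the path from the four-membered ring to the open chain.

For acetonitrile, the conductor-like model leaves the barrier unchanged to the tenth of a kcal/mol; SMD raises it by 0.8 kcal/mol: the first counts as about the same as in the gas phase.

For toluene, the conductor-like model leaves the barrier unchanged to the tenth of a kcal/mol; SMD raises it by 0.7 kcal/mol: the first counts as about the same as in the gas phase.

In the conductor-like model the barrier comes out about the same in acetonitrile and in toluene: 0.0 kcal/mol apart.

The nitro group is bonded to the aryl ring and to none of C1, C2, C6 and N5.

By charge is meant the IAO charge.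

The labelled atoms are, as drawn, the ring atoms C1, C2, C6 and N5: C2-C1 breaks, C2-C6 and N5-C1 each rise to a double bond, and C6-N5 drops to a single bond.

Signs aside, the labelled atoms bear about as much charge at the transition state as at the reactant end of the path.

Take 100 steps computed alike whose labelled atoms bear about as much charge, signs aside, at the transition state: acetonitrile in the conductor-like model lowers the barrier in 48 of them, leaves it about the same in 35 and raises it in 17; this step is among the 35 with about the same barrier; in SMD acetonitrile raises this step's barrier.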